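I start with what is drawn: `C[Si](C)(C)[C:4](C)=[N+:2]=[N-:7].Br[C:1]#[CH:5]>>C[Si](C)(C)[C@:4]1(C)[N:2]=[N:7][CH:5]=[C:1]1Br`. C4 carries a methyl group and a trimethylsilyl group, and it is bonded to N2, which is bonded to the terminal N7. In the alkyne, C1 carries the bromine and C5 carries a hydrogen. The new bonds must be C4-C1 and N7-C5. The product has a five-membered ring. As drawn, from left to right, this step is a 1,3-dipolar cycloaddition of a diazo compound to an alkyne.

How hard should this be? The forecaster reasoned that the silyl group would make C4 the nucleophilic end. It reasoned that C1 would be the electron-poor end of the alkyne. The forecaster argued that bromine would lower the alkyne's unoccupied orbital and ease the step. The forecaster expected the silyl group on quaternary C4 to push the barrier up beside the bromine. The forecaster reasoned that trading a triple bond and a diazo linkage for new sigma bonds would release energy.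

I need a number now. Energies are given in electronic energy at ωB97M-V/def2-TZVP//B3LYP-D3(BJ)/def2-SVP in the gas phase, unless something else is named, and a barrier is counted from the separated molecules. The calculation gives a barrier of 13.2 kcal/mol in electronic energy above the separated molecules at ωB97M-V/def2-TZVP//B3LYP-D3(BJ)/def2-SVP in the gas phase. The blind forecast of 14.0 kcal/mol for the barrier in electronic energy above the separated molecules at ωB97M-V/def2-TZVP//B3LYP-D3(BJ)/def2-SVP in the gas phase was 0.8 kcal/mol too high, which counts as a hit.

I keep the same saddle point and change the kind of energy. With the vibrational zero added, I reach a barrier of 14.1 kcal/mol in electronic energy with zero-point energy above the separated molecules at ωB97M-V/def2-TZVP//B3LYP-D3(BJ)/def2-SVP in the gas phase. Next comes a barrier of 13.4 kcal/mol in enthalpy above the separated molecules at ωB97M-V/def2-TZVP//B3LYP-D3(BJ)/def2-SVP in the gas phase. The quantity that enters a rate constant is the cost of reaching the saddle point once both heat and disorder are counted. I take the step to a barrier of 26.8 kcal/mol in free energy (harmonic, 1 atm) above the separated molecules at ωB97M-V/def2-TZVP//B3LYP-D3(BJ)/def2-SVP in the gas phase. Next on my list is a barrier of 26.6 kcal/mol in free energy (low modes after Grimme, 1 atm) above the separated molecules at ωB97M-V/def2-TZVP//B3LYP-D3(BJ)/def2-SVP in the gas phase. The standard state is the last switch, which brings a barrier of 24.9 kcal/mol in free energy (harmonic, 1 M) above the separated molecules at ωB97M-V/def2-TZVP//B3LYP-D3(BJ)/def2-SVP in the gas phase. With the low modes treated as well, I land on a barrier of 24.7 kcal/mol in free energy (low modes after Grimme, 1 M) above the separated molecules at ωB97M-V/def2-TZVP//B3LYP-D3(BJ)/def2-SVP in the gas phase.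

Now I hold the geometries fixed and change the method. On the geometries optimised at B3LYP-D3(BJ)/def2-SVP, the saddle point's and those of the minima on both sides, the barrier in electronic energy above the separated molecules in the gas phase comes to 8.5 kcal/mol at B3LYP-D3(BJ)/def2-SVP, 17.6 kcal/mol at B3LYP/6-31G(d), 8.6 kcal/mol at PBE0-D3(BJ)/def2-SVP, 11.0 kcal/mol at PBE0-D3(BJ)/def2-TZVP and 13.2 kcal/mol at ωB97M-V/def2-TZVP. I check each change on its own. In electronic energy in the gas phase, the change from B3LYP-D3(BJ)/def2-SVP to B3LYP/6-31G(d)//B3LYP-D3(BJ)/def2-SVP raises the barrier, counted from the separated molecules, by 9.2 kcal/mol. Next, in electronic energy in the gas phase, the change from B3LYP-D3(BJ)/def2-SVP to PBE0-D3(BJ)/def2-SVP//B3LYP-D3(BJ)/def2-SVP moves the barrier, counted from the separated molecules, by 0.1 kcal/mol, which counts as about the same. Then, in electronic energy in the gas phase, the change from B3LYP-D3(BJ)/def2-SVP to PBE0-D3(BJ)/def2-TZVP//B3LYP-D3(BJ)/def2-SVP raises the barrier, counted from the separated molecules, by 2.6 kcal/mol.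

Solvent comes last, and I take the four continuum treatments in turn. Going from the gas phase to a conductor-like polarizable continuum model of acetonitrile at B3LYP-D3(BJ)/def2-SVP, in electronic energy, raises the barrier, counted from the separated molecules, by 1.1 kcal/mol. Next, going from the gas phase to the SMD (solvation model based on density) continuum model of acetonitrile at B3LYP-D3(BJ)/def2-SVP, in electronic energy, moves the barrier, counted from the separated molecules, by 0.1 kcal/mol, which counts as about the same. Then, going from the gas phase to a conductor-like polarizable continuum model of toluene at B3LYP-D3(BJ)/def2-SVP, in electronic energy, moves the barrier, counted from the separated molecules, by 0.6 kcal/mol, which counts as about the same. Finally, going from the gas phase to the SMD (solvation model based on density) continuum model of toluene at B3LYP-D3(BJ)/def2-SVP, in electronic energy, moves the barrier, counted from the separated molecules, by 0.0 kcal/mol, which counts as about the same.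

Where does the step lead? The path ends at a reaction energy of -61.2 kcal/mol in electronic energy between the minima at the two ends of the path at ωB97M-V/def2-TZVP//B3LYP-D3(BJ)/def2-SVP in the gas phase. The geometry's own method gives a reaction energy of -57.8 kcal/mol in electronic energy between the minima at the two ends of the path at B3LYP-D3(BJ)/def2-SVP in the gas phase. The calculation also has a reaction energy of -65.0 kcal/mol in electronic energy between the separate, relaxed molecules of the two sides at ωB97M-V/def2-TZVP//B3LYP-D3(BJ)/def2-SVP in the gas phase. The blind forecast of -45.0 kcal/mol for the reaction energy in electronic energy between the separate, relaxed molecules of the two sides at ωB97M-V/def2-TZVP//B3LYP-D3(BJ)/def2-SVP in the gas phase was 20.0 kcal/mol too high.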